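Two amino groups and a hydroxyl group sit on the reacting carbons of `N[CH:4]=[O:5].N/[CH:8]=[CH:6]/O>>N[C@H:4]1[O:5][C@H:8](N)[CH:6]1O`: one amino group on C4, the other on C8, and the hydroxyl group on C6.

A class here gathers steps in which the same bonds change; in this step a carbon-carbon bond forms, a carbon-oxygen bond forms, a carbon-carbon double bond becomes a single bond and a carbon-oxygen double bond becomes a single bond; its fellow members are steps that start from two molecules, from a public data set, recomputed here. In the steps of one class the same bonds change and the same ones share an atom; the members have at most 10 non-hydrogen atoms.

What are the two molecules? One is formamide: its carbon C4 bears the amino group and one hydrogen and is double-bonded to O5. The other is an alkene of two carbons, C6 and C8, joined by a double bond. C6 bears the hydroxyl group and one hydrogen, C8 bears the amino group and one hydrogen, and the two groups stand trans across the double bond as drawn.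

Which bonds change? C4-C6 forms, joining the carbonyl carbon of formamide to the hydroxyl-bearing carbon of the alkene. O5-C8 forms, joining the carbonyl oxygen to the amino-bearing carbon. C6-C8 drops to a single bond, and C4-O5 drops to a single bond.

What is new in the product? It is an oxetane, a four-membered ring of three carbons and one oxygen. C4 and C8, each bonded to the ring oxygen O5, each bear an amino group, and C6 between them bears the hydroxyl group.

Electronic energies in the gas phase, barriers from the separated molecules; both levels on geometries from B3LYP-D3(BJ)/def2-SVP.

From B3LYP/def2-SVP to B3LYP-D3(BJ)/def2-SVP this step's barrier goes from 49.0 kcal/mol to 44.2 kcal/mol: by -4.8 kcal/mol. Eight of ten of the 193 steps of its class computed alike show a move between -7.1 kcal/mol and -4.8 kcal/mol, with a median of -5.7 kcal/mol: this step lies at the upper edge of that span. Take the barrier at B3LYP/def2-SVP of a next step computed alike and add the median of its class; the barrier at B3LYP-D3(BJ)/def2-SVP should lie within 1.4 kcal/mol of that: in the class itself that held for eight of ten or more of the steps. With nothing added this step's barriers at B3LYP/def2-SVP and at B3LYP-D3(BJ)/def2-SVP lie 4.8 kcal/mol apart; the class's median added gives a sum of 43.3 kcal/mol, 0.9 kcal/mol away: within the allowance. This step belongs to the 193 steps counted.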